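Groups first, from the reaction as drawn: `COC[C@H:1]([C:9](C)=[O:8])[Si:5](C)(C)C>>COC/[CH:1]=[C:9](\C)[O:8][Si:5](C)(C)C`. The left side is a ketone. Its carbonyl carbon C9 carries a methyl group and the doubly bonded oxygen O8. Next to C9 stands C1, a stereocentre with four different substituents: C9, one hydrogen, a methoxymethyl group and the silicon Si5. Besides C1, Si5 carries three methyl groups, so the migrating unit is a trimethylsilyl group.

The step drawn here, read from left to right, is a 1,3-shift of a silyl group from carbon to oxygen.

C1 and O8 are both bonded to C9, and that carbon is the link between the atom Si5 leaves and the atom it reaches. At silicon, Si5-C1 breaks and Si5-O8 forms. In the carbon-carbon-oxygen chain, C1-C9 rises to a double bond and C9-O8 drops to a single bond. That makes one bond formed, one broken and two changed in order. The three methyl groups on Si5 are spectators as drawn, and so are the methyl group on C9, the hydrogen on C1 and the methoxymethyl group, whose oxygen is bonded to no reacting atom.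

The right side, `COC/[CH:1]=[C:9](\C)[O:8][Si:5](C)(C)C`, is a silyl enol ether, drawn as the E isomer. New in it are the Si5-O8 bond and the C1-C9 double bond. C1 now bears just the hydrogen and the methoxymethyl group beside that double bond, and it has stopped being a stereocentre. C9 bears the methyl group and O8, and Si5 now has three carbons and one oxygen around it.

Geometries from B3LYP-D3(BJ)/def2-SVP; on them electronic energies in the gas phase, barriers from the reactant at its lowest located minimum. +1.5 kcal/mol: by so much this step's barrier moves from B3LYP/def2-SVP, 32.2 kcal/mol, to B3LYP-D3(BJ)/def2-SVP, 33.7 kcal/mol. Among the 118 steps of its class computed alike the median move is +1.0 kcal/mol; between -0.1 kcal/mol and +1.7 kcal/mol lie eight of ten: this step lies inside that span. A next step of this class computed alike: its barrier at B3LYP/def2-SVP plus the class's median, give or take 1.1 kcal/mol, is what to expect at B3LYP-D3(BJ)/def2-SVP: it held in eight of ten or more of these steps. This step's own sum, 33.2 kcal/mol, misses its barrier at B3LYP-D3(BJ)/def2-SVP by 0.5 kcal/mol: within the allowance; without the median added the miss is 1.5 kcal/mol; this step is one of the 118 steps counted.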